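Start with the drawing, `C[Si](C)(C)/[CH:9]=[CH:8]/[CH:7]=[CH:3]\[CH:4]=[CH:11]/[CH3:1]>>C[Si](C)(C)[CH2:9]/[CH:8]=[CH:7]\[CH:3]=[CH:4]/[CH:11]=[CH2:1]`. In it a trimethylsilyl group sits on C9, at one end of a chain of three alternating double bonds, and at the other end the methyl carbon C1, carrying H1, sits next to C11. Which bonds must change? H1-C1 breaks and H1-C9 forms, so the hydrogen ends up on the carbon that bears the silyl group. C1-C11, C4-C3 and C7-C8 each rise to a double bond, and C11-C4, C3-C7 and C8-C9 each drop to a single bond. The step drawn here, read from left to right, is a [1,7]-sigmatropic hydrogen shift.

Before accepting any figure for this step, a sceptic asks where it comes from. The saddle point and the minima on both sides were optimised at B3LYP-D3(BJ)/def2-SVP, and every other level here is a single point on those geometries. What happens to the barrier when the level changes and the geometries stay? Which way does each level shift it, and by how much? What does each level give for the reaction energy? The setting, unless another is named: electronic energy, B3LYP-D3(BJ)/def2-SVP, the gas phase, with a barrier measured from the reactant at its lowest located minimum.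

Begin with the level that keeps the basis set of the geometry. Going from B3LYP-D3(BJ)/def2-SVP to B3LYP/def2-SVP//B3LYP-D3(BJ)/def2-SVP, in electronic energy in the gas phase, raises the barrier, counted from the reactant at its lowest located minimum, by 4.0 kcal/mol. Now take the same functional on another basis set. Going from B3LYP-D3(BJ)/def2-SVP to B3LYP-D3(BJ)/6-31G(d)//B3LYP-D3(BJ)/def2-SVP, in electronic energy in the gas phase, raises the barrier, counted from the reactant at its lowest located minimum, by 2.0 kcal/mol. What does another functional do on that basis set? Going from B3LYP-D3(BJ)/def2-SVP to M06-2X/6-31G(d)//B3LYP-D3(BJ)/def2-SVP, in electronic energy in the gas phase, raises the barrier, counted from the reactant at its lowest located minimum, by 4.1 kcal/mol. Then comes a third functional, on two basis sets. Going from B3LYP-D3(BJ)/def2-SVP to ωB97X-D/6-311+G(d,p)//B3LYP-D3(BJ)/def2-SVP, in electronic energy in the gas phase, raises the barrier, counted from the reactant at its lowest located minimum, by 3.0 kcal/mol. The second of these remains. Going from B3LYP-D3(BJ)/def2-SVP to ωB97X-D/def2-TZVP//B3LYP-D3(BJ)/def2-SVP, in electronic energy in the gas phase, raises the barrier, counted from the reactant at its lowest located minimum, by 3.8 kcal/mol.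

Shifts alone leave the sceptic asking for the barriers themselves. Level after level on the same structures (the saddle point and the minima on both sides, from B3LYP-D3(BJ)/def2-SVP), the barrier in electronic energy above the reactant at its lowest located minimum in the gas phase reads 22.7 kcal/mol at B3LYP-D3(BJ)/def2-SVP, 26.7 kcal/mol at B3LYP/def2-SVP, 24.7 kcal/mol at B3LYP-D3(BJ)/6-31G(d), 26.8 kcal/mol at M06-2X/6-31G(d), 25.7 kcal/mol at ωB97X-D/6-311+G(d,p) and 26.5 kcal/mol at ωB97X-D/def2-TZVP.

Now the reaction energies, on the same geometries and in the same order of levels. The calculation places a 0.4 kcal/mol reaction energy in electronic energy between the reactant and the product, each at its lowest located minimum at B3LYP-D3(BJ)/def2-SVP in the gas phase beside a 2.4 kcal/mol reaction energy in electronic energy between the reactant and the product, each at its lowest located minimum at B3LYP/def2-SVP//B3LYP-D3(BJ)/def2-SVP in the gas phase. Next stand a 1.7 kcal/mol reaction energy in electronic energy between the reactant and the product, each at its lowest located minimum at B3LYP-D3(BJ)/6-31G(d)//B3LYP-D3(BJ)/def2-SVP in the gas phase and a 1.0 kcal/mol reaction energy in electronic energy between the reactant and the product, each at its lowest located minimum at M06-2X/6-31G(d)//B3LYP-D3(BJ)/def2-SVP in the gas phase. The remaining pair is a -0.2 kcal/mol reaction energy in electronic energy between the reactant and the product, each at its lowest located minimum at ωB97X-D/6-311+G(d,p)//B3LYP-D3(BJ)/def2-SVP in the gas phase and a 0.1 kcal/mol reaction energy in electronic energy between the reactant and the product, each at its lowest located minimum at ωB97X-D/def2-TZVP//B3LYP-D3(BJ)/def2-SVP in the gas phase.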